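`c12cc(ccc1nc(cc2[O:5][C@H]([C:4](=[O:1])[NH:6][c:7]1[cH:2]c(cc(c1)C)C)c1ccccc1)C)OC`

A quinoline ring, carrying a methoxy group and a methyl group, is joined through ether oxygen O5 to a single carbon. That carbon also holds a phenyl ring and carbonyl carbon C4, and C4 leads through nitrogen N6 to C7 of a dimethylphenyl ring.

`c12cc(ccc1nc(cc2[O:5][C@H]([C:4](=[O:1])[NH:6][c:7]1[cH:2]c(cc(c1)C)C)c1ccccc1)C)OC`

The moving part is C4-N6, the link between the carbonyl carbon and the nitrogen that holds the aryl ring. No bond forms or breaks: this is a rotation about the carbon-nitrogen bond of an N-aryl amide. H6 and C7 trade places: H6 is on the side of O1 in the form it leaves, C7 in the form it reaches. The origin of both geometries and energies is the neural network potential OrbMol v2.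

The forecaster had the kind of step, the drawing and a short note on the start, and no number. It reasoned that C4-N6 was an amide bond with partial double character, and that turning it broke the overlap between the nitrogen lone pair and the carbonyl. The start, with H6 beside O1, looked like the less favoured cis-type amide, its aryl ring pushed out of the amide plane by the crowded carbon bearing the ether oxygen and the phenyl group. The end, with C7 beside O1, looked like the normal arrangement, with the ring lying almost flat and H6 pointing at O5 in a hydrogen-bonded contact, and the forecaster put it clearly lower than the start. For the barrier it reasoned that an anilide nitrogen already shared its lone pair with the ring, which cheapened the rotation, while the electron-withdrawing ether oxygen on the neighbouring carbon added a little back, and that the higher start took a further share off the climb. At the saddle it pictured the nitrogen going pyramidal and the resonance lost, with C4-N6 stretching toward a single bond.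

Now the numbers. The scale is gas-phase electronic energy, from the first minimum, save where noted. The turn climbs over a 15.3 kcal/mol barrier in electronic energy. The path started from a single initial conformer. For the barrier in electronic energy the guess came to 13.5 kcal/mol, 1.8 kcal/mol too low. The same climb carries a barrier of 14.9 kcal/mol in free energy (298 K, one atmosphere, Grimme's treatment of low modes). The step ends 2.9 kcal/mol above its start in electronic energy. For the end minus the start in electronic energy the forecast came to -5.5 kcal/mol, 8.4 kcal/mol too low. The profile also holds a barrier of 12.4 kcal/mol in electronic energy for the way back, and in free energy at 298 K the end lies at 0.8 kcal/mol against the start. OrbMol v2 aims to copy ωB97M-V in def2-TZVPD.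

Turn next to the shape of the amide. In the form it leaves C4-N6 is 1.35 Å, at the transition state 1.43 Å, in the form it reaches 1.36 Å. The guess for the axis at the transition state, 1.44 Å, proved 0.01 Å too long. The sum of the three bond angles at N6 goes from 360° in the form it leaves to about 345° at the saddle point and to 357° in the form it reaches. C4-O1 comes to 1.20 Å in the transition state, against 1.22 Å in the form it leaves and 1.21 Å in the form it reaches. Around the axis, the atoms swing as follows. The torsion angle O1-C4-N6-H6 reads 96° at the saddle, against about -5° in the form it leaves and about 180° in the form it reaches. The dihedral angle O1-C4-N6-C7 is about 175° in the form it leaves, -125° in the transition structure and about -15° in the form it reaches. At the saddle point H6 and C7 straddle the carbonyl plane and lean away from O1. Now watch the amide hydrogen against the ether oxygen. H6···O5 is 3.8 Å in the form it leaves, 3.4 Å at the saddle and 2.2 Å in the form it reaches. On the aryl side, a turn about N6-C7 comes with the motion. The tilt about N6-C7, counted from flat, reads about 60° in the transition state, against about 70° in the form it leaves and about 25° in the form it reaches. Just one of the two ways over the top was followed.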